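`CC(C)(C)[C:9](/[CH:6]=[CH:8]\[CH:7]=[CH2:4])=[O:5]`

A tert-butyl group sits on C9, the carbonyl carbon of `CC(C)(C)[C:9](/[CH:6]=[CH:8]\[CH:7]=[CH2:4])=[O:5]>>CC(C)(C)[C:9]1=[CH:6][CH:8]=[CH:7][CH2:4][O:5]1`. C9 also bears the oxygen O5 and the chain that runs through C6, C8 and C7 to C4. Hydrogen alone sits on that chain: C6, C8 and C7 each bear one hydrogen, and C4 is a methylene end with two.

The step drawn here, read from left to right, is a 6 pi electrocyclic ring closure.

What is the reactant? It is an open-chain ketone with two carbon-carbon double bonds, a dienone. Three double bonds stand in the drawing, C9-O5, C8-C6 and C4-C7, and the single bonds C6-C9 and C7-C8 link them. The double bond C8-C6 is drawn with C9 and C7 on the same side. O5, C9, C6, C8, C7 and C4 make an unbranched run of six atoms, with O5 at one end and the methylene carbon C4 at the other. Both structures are neutral and carry no formal charge.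

Which bond is new? C4-O5 forms, joining the two ends of that run. It is the one bond that forms, and no bond breaks outright. Every hydrogen stays on its carbon, and the tert-butyl group stays on C9.

What becomes of the other bonds along the run? C9-O5 drops to a single bond. C8-C6 drops to a single bond. C4-C7 drops to a single bond. C6-C9 rises to a double bond. C7-C8 rises to a double bond.

What is the product? `CC(C)(C)[C:9]1=[CH:6][CH:8]=[CH:7][CH2:4][O:5]1` is a ring of six atoms, five carbons and one oxygen, a pyran. O5 now bears two carbons as an ether oxygen, and C4 is now a ring methylene bonded to it. C9 bears the oxygen, the tert-butyl group and a double bond within the ring.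

Counted from the reactant at its lowest located minimum; in this class one molecule passes through the saddle point; all at B3LYP-D3(BJ)/def2-SVP, geometries and harmonic frequencies too, as an ideal gas at 298.15 K and 1 atm. From electronic to Gibbs free energy a barrier adds three changes: zero-point energy, thermal enthalpy, and entropy times minus the temperature. 21.8 kcal/mol in electronic energy, 23.0 kcal/mol in free energy: a correction of +1.2 kcal/mol. By itself the entropy term is +2.1 kcal/mol: on one molecule's way to the saddle point, translation and nearly all rotation stay as they were. Over 173 counted reactions of the class: a median of +0.8 kcal/mol, 0.0 kcal/mol to +1.3 kcal/mol for four in five; here it lies inside that range. For a further reaction of the class: its electronic barrier plus 0.8 kcal/mol, margin 0.8 kcal/mol: enough in at least four of five counted reactions. For this reaction the sum is 22.6 kcal/mol, the computed barrier 23.0 kcal/mol: a gap of 0.4 kcal/mol, inside the margin.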